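At the reactant end of the path stands the left side of `c1coc([C:3]#[C:1][CH2:6][O:5][CH:9]=[CH2:2])c1>>c1coc([C:3]([CH2:2][CH:9]=[O:5])=[C:1]=[CH2:6])c1`. On that left side a furan ring, five atoms with one oxygen among them, carries C3 at one of its carbons. C3 is joined by a triple bond to C1, C1 by a single bond to the methylene carbon C6, and C6 to the ether oxygen O5. O5 in turn bears C9, which is double-bonded to the terminal methylene carbon C2. The step drawn here, read from left to right, is a propargyl Claisen-type [3,3]-sigmatropic rearrangement to an allene.

Comparing the two sides of the drawing, C2-C3 forms and O5-C6 breaks. The drawing also changes along the chain between them: C9-O5 rises to a double bond, C6-C1 rises to a double bond, C2-C9 drops to a single bond, and C1-C3 is drawn triple on the left and double on the right. On the right side, C3 carries the furan ring and C2 and is double-bonded to C1, which is double-bonded to C6, now a terminal methylene carbon. C2 links C3 to C9, and C9 with O5 forms an aldehyde group. The furan ring is drawn alike on both sides, and every hydrogen stays on its carbon. The reacting atoms C3, C1, C6, O5, C9 and C2 form a ring of six atoms at the transition state, with C2 and C3 as the two ends of the chain and O5-C6 as the link in its middle.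

Tracing this change along the path takes two conventions. The setting, unless another is named: electronic energy, B3LYP-D3(BJ)/def2-SVP, the gas phase, with a barrier measured from the minimum at the reactant end of the path. By bond order is meant the Wiberg bond order in the IAO basis. The path has a single stage.

The atoms to watch are C2 and C3 at the ends of the chain, and O5 and C6 in its middle. At 5% of the stretch of the path in which the bonds change, the electronic energy at B3LYP-D3(BJ)/def2-SVP in the gas phase is 15.9 kcal/mol above the minimum at the reactant end of the path, with C2-C3 at 2.58 Å (bond order 0.05), O5-C6 at 1.47 Å (0.88).

How high does the energy stand at the transition state? The calculation gives a barrier that comes to 26.8 kcal/mol above the minimum at the reactant end of the path, in electronic energy at B3LYP-D3(BJ)/def2-SVP in the gas phase. Beside it stands a barrier that comes to 31.1 kcal/mol above the minimum at the reactant end of the path, in electronic energy at ωB97M-V/def2-TZVP//B3LYP-D3(BJ)/def2-SVP in the gas phase.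

Where on the path does this saddle point lie? 39% of the stretch of the path in which the bonds change lies before the transition state, and judged by how far the bond changes have come, the transition state is early.

What do C2-C3 and O5-C6 look like at the transition state? At 39% of the stretch of the path in which the bonds change, the electronic energy at B3LYP-D3(BJ)/def2-SVP in the gas phase is 26.8 kcal/mol above the minimum at the reactant end of the path, with C2-C3 at 2.20 Å (bond order 0.33), O5-C6 at 1.81 Å (0.51). At 39% of that stretch the path is not yet at its end: the energy there lies 49.1 kcal/mol above the minimum at the product end of the path. The step has a reaction energy of -22.3 kcal/mol between the minima at the two ends of the path, in electronic energy at B3LYP-D3(BJ)/def2-SVP in the gas phase.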